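Take the bonds that have to be made in `[cH:1]1[cH:4][n:11][n:9][cH:8][n:5]1.CC(=O)O[CH:2]=[CH2:7]>>CC(=O)O[C@@H:2]1[C@H:4]2[CH:1]=[N:5][C@H:8]([N:9]=[N:11]2)[CH2:7]1`: you need C4-C2 and C8-C7, and that makes two new bonds. What breaks? As drawn, no bond goes away entirely, and everything else is a change of order. Walk round the six-membered ring of the left-hand molecule: C4-N11, N9-C8, C1-C4 and C8-N5 each drops to a single bond. C2-C7, the alkene with the oxygen of the ester group on C2, drops to a single bond as well. N11-N9 rises to a double bond, and C1-N5 rises to a double bond. Where do you end up? C4 and C8 are bridgeheads, joined by three bridges of two atoms each: C2 and C7, N11 and N9, C1 and N5.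

As drawn, from left to right, this step is a Diels-Alder reaction of an azine with an alkene.

The saddle point and the minima on both sides were optimised at B3LYP-D3(BJ)/def2-SVP, and every other level here is a single point on those structures. So you have two questions: how high is the barrier, and how far does the number differ from level to level? Barriers are counted from the separated molecules; unless something else is named they are given in electronic energy, in the gas phase, at B3LYP-D3(BJ)/def2-SVP.

Start at the level of the optimisation. The calculation gives a 16.0 kcal/mol barrier in electronic energy above the separated molecules at B3LYP-D3(BJ)/def2-SVP in the gas phase. For the two sides of the step you get a reaction energy of -15.5 kcal/mol in electronic energy between the separate, relaxed molecules of the two sides at B3LYP-D3(BJ)/def2-SVP in the gas phase.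

Now change the basis set alone. The saddle point comes out with a 15.3 kcal/mol barrier in electronic energy above the separated molecules at B3LYP-D3(BJ)/6-31G(d)//B3LYP-D3(BJ)/def2-SVP in the gas phase. Its two sides are separated by a reaction energy of -17.3 kcal/mol in electronic energy between the separate, relaxed molecules of the two sides at B3LYP-D3(BJ)/6-31G(d)//B3LYP-D3(BJ)/def2-SVP in the gas phase. In electronic energy in the gas phase, the change from B3LYP-D3(BJ)/def2-SVP to B3LYP-D3(BJ)/6-31G(d)//B3LYP-D3(BJ)/def2-SVP moves the barrier, counted from the separated molecules, by 0.7 kcal/mol, which counts as about the same.

What about a different functional, with the basis set of the optimisation kept? Here the step has a 12.2 kcal/mol barrier in electronic energy above the separated molecules at PBE0-D3(BJ)/def2-SVP//B3LYP-D3(BJ)/def2-SVP in the gas phase. Its two sides show a reaction energy of -24.7 kcal/mol in electronic energy between the separate, relaxed molecules of the two sides at PBE0-D3(BJ)/def2-SVP//B3LYP-D3(BJ)/def2-SVP in the gas phase. In electronic energy in the gas phase, the change from B3LYP-D3(BJ)/def2-SVP to PBE0-D3(BJ)/def2-SVP//B3LYP-D3(BJ)/def2-SVP lowers the barrier, counted from the separated molecules, by 3.8 kcal/mol.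

One more change remains: keep that functional and change the basis set. This single point yields a 15.1 kcal/mol barrier in electronic energy above the separated molecules at PBE0-D3(BJ)/def2-TZVP//B3LYP-D3(BJ)/def2-SVP in the gas phase. For the two sides you read a reaction energy of -21.3 kcal/mol in electronic energy between the separate, relaxed molecules of the two sides at PBE0-D3(BJ)/def2-TZVP//B3LYP-D3(BJ)/def2-SVP in the gas phase. In electronic energy in the gas phase, the change from B3LYP-D3(BJ)/def2-SVP to PBE0-D3(BJ)/def2-TZVP//B3LYP-D3(BJ)/def2-SVP moves the barrier, counted from the separated molecules, by 0.9 kcal/mol, which counts as about the same.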